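On seeing the structures, the forecaster thought of a four-centre exchange in which all the changes would happen within one small cycle of atoms. The drawn reaction is `C=[CH:3]C.O=[CH:7][NH:1]O>>C=[C:3](C)[CH:7]=O.O[NH2:1]`, and partner A is `C=[CH:3]C`, which bears C3 and H3, and partner B is `O=[CH:7][NH:1]O`, which bears N1 and C7. Read off the structures, C3 is the inner carbon of the double bond and also carries the methyl group, H3 is its only hydrogen, C7 is the formyl carbon, and N1 carries a hydroxyl group. The bonds C3-C7 and H3-N1 form. The bonds C3-H3 and N1-C7 break. The reacting atoms C3, H3, N1 and C7 close a ring of four atoms at the transition state.

The forecaster reasoned that a ring of this size would offer no special stabilisation to the exchange. It reasoned that the hydrogen would have to leave a vinylic carbon, a bond it thought to be among the strongest of its kind. The forecaster argued that the link between formyl carbon and nitrogen should have partial double character, which would be given up on the way to the top. The hydroxyl group on nitrogen was expected to ease that departure somewhat, and the conjugation of the new aldehyde with the remaining double bond was expected to help the product side. The forecaster judged that the two ends of the path should differ little in energy, so that the transition state should lie in the middle of the path. The moving hydrogen was expected to be roughly midway between its two heavy neighbours, but it should stand somewhat closer to nitrogen since the forecaster thought the bond to nitrogen the shorter of the two by nature. All of this led the forecaster to expect a costly step.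

The geometry comes before the energies. At the optimised saddle point the departing hydrogen is found with C3-H3 measuring 1.38 Å at the transition state, against C3-H3 measuring 1.10 Å at the reactant end of the path. On this distance, the blind forecast of 1.45 Å for C3-H3 at the transition state was 0.07 Å too long, which counts as a hit. Toward its new neighbour the same hydrogen has H3-N1 measuring 1.32 Å, while the finished hydroxylamine has H3-N1 measuring 1.02 Å at the product end of the path. The blind forecast of 1.25 Å for H3-N1 at the transition state was 0.07 Å too short, which counts as a hit. The two bonds between heavy atoms complete the ring, with C3-C7 measuring 1.92 Å and N1-C7 measuring 1.57 Å.

How far each bond has come is a matter of bond orders; here charges are IAO charges and bond orders are Wiberg bond orders in the IAO basis, at B3LYP-D3(BJ)/def2-SVP. For the two forming bonds, C3-C7 stands at 47% of its change in bond order at the transition state, and H3-N1 stands at 44% of its change in bond order. For the two breaking bonds, C3-H3 stands at 60% of its change in bond order, and N1-C7 stands at 38% of its change in bond order. Over the whole ring, on average the four forming and breaking bonds stand at 47% of their change in bond order. Regarding the place of the saddle point on the path, the blind forecast that the transition state would be central holds: this is a central transition state. The calculation adds that the path runs in one stage.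

The cost remains to be stated, and for it a convention is needed: energies are given in electronic energy at ωB97M-V/def2-TZVP//B3LYP-D3(BJ)/def2-SVP in the gas phase, unless something else is named, and a barrier is counted from the complex of the two partners. The two ends of the path are separated by a reaction energy in electronic energy between the minima at the two ends of the path at ωB97M-V/def2-TZVP//B3LYP-D3(BJ)/def2-SVP in the gas phase that comes to 4.7 kcal/mol. A decomposition of the saddle point assigns an electronic distortion energy of partner A of 31.4 kcal/mol at B3LYP-D3(BJ)/def2-SVP in the gas phase. The other molecule carries an electronic distortion energy of partner B of 30.3 kcal/mol at B3LYP-D3(BJ)/def2-SVP in the gas phase. Between them stands an electronic interaction energy of 0.9 kcal/mol between the two distorted partners at the transition state at B3LYP-D3(BJ)/def2-SVP in the gas phase. The climb itself comes out as a 72.7 kcal/mol barrier in electronic energy above the complex of the two partners at ωB97M-V/def2-TZVP//B3LYP-D3(BJ)/def2-SVP in the gas phase. For this quantity, the blind forecast of 60.0 kcal/mol for the barrier in electronic energy above the complex of the two partners at ωB97M-V/def2-TZVP//B3LYP-D3(BJ)/def2-SVP in the gas phase was 12.7 kcal/mol too low.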